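`c1ccc([C:5]#[N+:3][S-:1])cc1.c1coc([C:6]#[CH:9])n1>>c1ccc(-[c:5]2[n:3][s:1][cH:9][c:6]2-c2ncco2)cc1`

`c1ccc([C:5]#[N+:3][S-:1])cc1.COC[C:6]#[CH:9]>>COC[c:6]1[c:5](-c2ccccc2)[n:3][s:1][cH:9]1`

As drawn, from left to right, either reaction is a 1,3-dipolar cycloaddition of a nitrile sulfide to an alkyne.

The single change between the two structures is the group on C6: the oxazol-2-yl member carries an oxazol-2-yl ring at this atom, the methoxymethyl member a methoxymethyl group. The oxazol-2-yl group is a five-membered ring holding one oxygen and one nitrogen, attached through the ring carbon that stands between those two atoms. The methoxymethyl group is attached through its methylene carbon, which bears an oxygen with a methyl group on it. The nitrile sulfide is benzonitrile sulfide in both members: a phenyl ring sits on C5, C5-N3 is a triple bond, and S1 is bonded to N3. N3 has the formal positive charge and S1 the formal negative one. The partner in each member is a terminal alkyne with the triple bond C6-C9, and C9 bears hydrogen. Two bonds form, C5-C6 and S1-C9, and no atom is lost. C5-N3 and C6-C9 remain as bonds of the new ring. The varied group sits directly on a reacting atom: C6 gains the bond to C5, and its neighbour C9 gains the bond to S1. Each product is an isothiazole, a five-membered ring with sulfur and nitrogen adjacent. In it, C5 bears the phenyl ring, C6 the varied group and C9 hydrogen.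

At 1.0 kcal/mol or less a gap counts as too close to call; either member's barrier starts from the separated molecules; electronic energy and the level B3LYP-D3(BJ)/def2-SVP apply to every barrier here; the geometries come from the gas phase for both media.

The oxazol-2-yl member's barrier stands at 4.5 kcal/mol and the methoxymethyl member's at 7.1 kcal/mol in the gas phase: the two lie 2.6 kcal/mol apart, and the oxazol-2-yl member has the lower barrier.

The oxazol-2-yl member comes to a barrier of 7.3 kcal/mol in a conductor-like polarizable continuum model of acetonitrile, the methoxymethyl member to one of 9.3 kcal/mol, a gap of 2.0 kcal/mol with the oxazol-2-yl member as the lower.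

With the change of medium the oxazol-2-yl member's barrier moves by +2.8 kcal/mol and the methoxymethyl member's by +2.2 kcal/mol; the gap, the methoxymethyl member's barrier less the oxazol-2-yl member's, goes from +2.6 kcal/mol to +2.0 kcal/mol: a move of 0.6 kcal/mol.

With 383 pairs of 291 reactions of this class counted, by size, the median move is 2.4 kcal/mol for a barrier and 0.2 kcal/mol for a gap, and eight gaps of ten move by 0.6 kcal/mol or less; where the gap is called in the gas phase, in 134 pairs, the order holds in the conductor-like model of acetonitrile in 101, turns in none and is too close to call in 33; the class's count takes in this pair too.

As for a further pair of this class, the gap in the conductor-like model of acetonitrile is estimated as the gap in the gas phase, plus or minus 0.6 kcal/mol in eight cases of ten; a single barrier is another matter: its median move, 2.4 kcal/mol, is at least twice the gap's, 0.2 kcal/mol; the 0.6 kcal/mol comes from the spread of the gaps' moves and says nothing of the error of the continuum model.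

The gap of this pair moves by 0.6 kcal/mol, which lies within the 0.6 kcal/mol that covers eight cases of ten; the order of the two holds, with the oxazol-2-yl member the lower in the gas phase as in the conductor-like model of acetonitrile.

How often such an estimate holds was counted on some computed cases of the class; for further cases it may hold less often.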